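Take this ether and read it with me: `CCOc1cc[c:10]([O:11][CH2:2]/[CH:6]=[CH:4]/C)[cH:3][cH:13]1`. What sits on the reacting atoms? C10 is a ring carbon, and it carries the ether oxygen O11. O11 is bonded to the methylene carbon C2, C2 is bonded to C6, and C6 is joined by a double bond to C4, which bears a methyl group. C3 stands next to C10 in the ring and carries a hydrogen. Opposite C10 in the six-membered ring you find the carbon with the ethoxy group.

What has to happen to all this? You can see the change as drawn here: `CCOc1cc[c:10]([O:11][CH2:2]/[CH:6]=[CH:4]/C)[cH:3][cH:13]1>>CCOC1=[CH:13][C@H:3]([C@H:4](C)[CH:6]=[CH2:2])[C:10](=[O:11])C=C1`. C3-C4 forms and O11-C2 breaks. C10-O11 rises to a double bond, and so does C2-C6. C6-C4 drops to a single bond, as do C3-C10 and C3-C13. C10 ends as a ketone carbon, and C4 now carries the methyl group and a vinyl group.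

So where is the fork? The bonds are the same on both paths. What tells the paths apart is a name: boat or chair. Six atoms make up the ring in which the bonds form and break: O11, C2, C6, C4, C3 and C10. On the boat path they lie roughly as in the boat form of cyclohexane, and on the chair path roughly as in its chair form. The boat path ends at `[CH2:2]=[CH:6][C@@H:4](C)[C@H:3]1[CH:13]=C(OCC)C=C[C:10]1=[O:11]` and the chair path at `[CH2:2]=[CH:6][C@H:4](C)[C@H:3]1[CH:13]=[C:8](OCC)[CH:1]=[CH:12][C:10]1=[O:11]`. Compare the two drawings and you will see that they differ in the configuration at C4.

Which path should have the lower barrier? The forecaster reasoned that a chair arrangement would keep the forming and breaking bonds staggered. It expected that a boat would force an eclipsed arrangement and, mistakenly, that it would bring the C2 and C3 ends into closer contact; the atoms that such a boat brings closer are the central ones, C6 and C10. The forecaster judged that the rigid ring would give the boat no extra flexibility. The forecaster expected that the chair path would have the lower barrier and that the gap would come to one definite figure.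

Unless something else is named, barriers are counted from the reactant at its lowest located minimum and given in electronic energy, in the gas phase, at ωB97M-V/def2-TZVP//B3LYP-D3(BJ)/def2-SVP. On the two barriers, the blind forecast that the chair path would have the lower barrier holds: the barrier in electronic energy above the reactant at its lowest located minimum at ωB97M-V/def2-TZVP//B3LYP-D3(BJ)/def2-SVP in the gas phase on the boat path, 43.2 kcal/mol, is higher than that on the chair path, 39.9 kcal/mol. The blind forecast of 4.0 kcal/mol for the gap by which the chair path would lie below the other, both barriers taken in electronic energy above the reactant at its lowest located minimum at ωB97M-V/def2-TZVP//B3LYP-D3(BJ)/def2-SVP in the gas phase, came out 0.7 kcal/mol too large, which counts as a hit. The barrier in electronic energy above the reactant at its lowest located minimum at ωB97M-V/def2-TZVP//B3LYP-D3(BJ)/def2-SVP in the gas phase of the chair path lies 3.3 kcal/mol below that of the boat path, and the chair path is favoured over the boat path, of the paths computed.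

Where do the two paths end? The reaction energy in electronic energy between the reactant and the product, each at its lowest located minimum at ωB97M-V/def2-TZVP//B3LYP-D3(BJ)/def2-SVP in the gas phase on the boat path, 7.8 kcal/mol, and that on the chair path, 7.1 kcal/mol, are about the same.

Now you can go to the transition states, with one convention for the figures to come: charges are IAO charges and bond orders are Wiberg bond orders in the IAO basis, at B3LYP-D3(BJ)/def2-SVP. How far has each bond come? The boat saddle point has 2.33 Å for C3-C4 and 2.35 Å for O11-C2 at the boat transition state, and at the boat transition state, O11-C2 is further along than C3-C4. The chair saddle point has 2.24 Å for C3-C4 and 2.21 Å for O11-C2 at the chair transition state, and at the chair transition state, C3-C4 is less advanced than O11-C2. The transition state is central in both paths.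

Now put the paths side by side, one bond at a time. For the new carbon-carbon bond, C3-C4 at the chair transition state, 2.24 Å, is shorter than that bond at the boat transition state, 2.33 Å. For the carbon-oxygen bond, O11-C2 at the chair transition state, 2.21 Å, is shorter than that bond at the boat transition state, 2.35 Å.

What about charge? The two paths are about the same in the charge on C3, the charge on O11 and the charge on C4, all at the transition state. On the methylene end, the calculation has -0.19 e on C2 at the boat transition state, beside -0.17 e on C2 at the chair transition state.

Does the C3-C4 distance at the transition state go along with the barrier?

In this pair the lower barrier in electronic energy above the reactant at its lowest located minimum at ωB97M-V/def2-TZVP//B3LYP-D3(BJ)/def2-SVP in the gas phase goes with the shorter C3-C4 distance at the transition state.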